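`C/[N+:7]([CH2-:9])=[CH:3]/[C:5](C)=O.CO[CH:2]=[CH2:4]`

What does the group on C3 do to this reaction, `C/[N+:7]([CH2-:9])=[CH:3]/[C:5](C)=O.CO[CH:2]=[CH2:4]>>CO[C@H:2]1[CH2:9][N:7](C)[C@H:3]([C:5](C)=O)[CH2:4]1`, and which other quantity changes along with the barrier when acetyl is swapped for hydrogen, vinyl or methyl?

Good question, and the place to begin is with the bonds. Two bonds have to be made, C3-C4 and C9-C2, and no atom leaves either molecule on the way to the product. Nothing has to break outright. What gives way is the double bond of the alkene: C4-C2 drops to a single bond. On the other molecule, look at the drawn double bond between C3 and N7. In the hydrogen and methyl members, C3-N7 drops to a single bond. Every product as drawn contains a ring of five atoms. Walk round it and you meet N7, C3, C4, C2 and C9, then N7 again.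

Now look at what all four members share. One partner is the alkene `[CH2:4]=[CH:2]OC`, the same molecule throughout: C2 bears the methoxy group and C4 is its bare methylene end. The other partner is the dipole, with N7 as its middle atom. N7 carries a methyl group and a formal plus charge, C9 is a methylene end with a formal minus charge, and C3 is the atom joined to N7 by the double bond. The pairing is fixed by the drawn product: C3 meets the methylene end C4, and C9 meets the methoxy-bearing C2. In the product, N7 has lost its formal charge and is bonded to three carbons: C3, C9 and its methyl group. The methoxy group on C2 and the group on C3 end up on ring atoms separated by C4.

The one thing that differs is the group on C3, and it stands directly on an atom that takes a new bond. C9, at the other end of the dipole, keeps its two hydrogens in all four members. In the acetyl member, `[CH2-:9]/[N+:7](C)=[CH:3]\[C:5](C)=O`, C3 carries a carbonyl group through C5. In the hydrogen member, `[CH2:3]=[N+:7]([CH2-:9])C`, C3 has two hydrogens and no carbon substituent. The vinyl member, `C=C/[CH:3]=[N+:7](\[CH2-:9])C`, puts a carbon-carbon double bond next to C3, and the methyl member, `[CH2-:9]/[N+:7](C)=[CH:3]\C`, a saturated carbon. Sorted by what is drawn, acetyl and vinyl belong side by side: in both, the atom attached to C3 is itself part of a further double bond. Hydrogen and methyl form the other pair, with no such double bond. Sorted another way, the hydrogen member stands apart: its product has one stereocentre, at C2, whereas the other three products have stereocentres at C2 and C3.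

That leaves two open questions. How high is each barrier? And which other quantity changes along with it: the reaction energy, a charge on the dipole, or a length at the transition state?

One convention serves for all the energies: unless something else is named, an energy here is an electronic energy at ωB97M-V/def2-TZVP on geometries from B3LYP-D3(BJ)/def2-SVP in the gas phase and a barrier is counted from the separated molecules. Across the four dipoles the climb comes out, in rising order of the barrier in electronic energy above the separated molecules at ωB97M-V/def2-TZVP//B3LYP-D3(BJ)/def2-SVP in the gas phase: the hydrogen member, 2.8 kcal/mol; the methyl member, 5.5 kcal/mol, and the vinyl member, 5.5 kcal/mol, about the same; the acetyl member, 10.2 kcal/mol. The spread amounts to a range of 7.4 kcal/mol between the lowest and the highest value of the barrier in electronic energy above the separated molecules at ωB97M-V/def2-TZVP//B3LYP-D3(BJ)/def2-SVP in the gas phase in the series.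

Take the reaction energy next. In rising order of the reaction energy in electronic energy between the separate, relaxed molecules of the two sides at ωB97M-V/def2-TZVP//B3LYP-D3(BJ)/def2-SVP in the gas phase: the hydrogen member, -70.2 kcal/mol; the methyl member, -68.1 kcal/mol; the vinyl member, -65.0 kcal/mol; the acetyl member, -51.6 kcal/mol. Does the reaction energy go along with the barrier here?

Among the four members, in every pair that differs in both, the lower barrier in electronic energy above the separated molecules at ωB97M-V/def2-TZVP//B3LYP-D3(BJ)/def2-SVP in the gas phase goes with the lower reaction energy between the separate, relaxed molecules of the two sides.

Now the charges on the two carbon ends of the dipole. Charges are IAO charges and bond orders are Wiberg bond orders in the IAO basis, at B3LYP-D3(BJ)/def2-SVP. Start with C9, the methylene end that all four members share: in rising order of the charge on C9 at the transition state: the methyl member, -0.34 e, and the hydrogen member, -0.33 e, about the same; the vinyl member, -0.28 e; the acetyl member, -0.22 e. Over at C3, the atom that bears the group, the charges stand in rising order of the charge on C3 at the transition state: the hydrogen member, -0.27 e; the acetyl member, -0.17 e; the vinyl member, -0.10 e, and the methyl member, -0.09 e, about the same. Does the charge on C3 go along with the barrier here?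

Among the four members, in three of the five pairs that differ in both, the lower barrier in electronic energy above the separated molecules at ωB97M-V/def2-TZVP//B3LYP-D3(BJ)/def2-SVP in the gas phase goes with the more negative charge on C3 at the transition state, in the other two with the less negative: the two do not go one way together.

Next, where on the path does the saddle point stand? The transition state is early in all four members. The two forming bonds can be measured at that point. For C3-C4, the bond at the atom that bears the group, the calculation has them in rising order of the length of C3-C4 at the transition state: the methyl member, 2.36 Å; the hydrogen member, 2.42 Å, and the vinyl member, 2.43 Å, and the acetyl member, 2.45 Å, about the same. For C9-C2, the bond at the other end of the dipole, the optimised structures stand in rising order of the length of C9-C2 at the transition state: the acetyl member, 2.21 Å; the vinyl member, 2.31 Å; the hydrogen member, 2.49 Å, and the methyl member, 2.50 Å, about the same. Does the C9-C2 distance go along with the barrier here?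

Among the four members, in every pair that differs in both, the lower barrier in electronic energy above the separated molecules at ωB97M-V/def2-TZVP//B3LYP-D3(BJ)/def2-SVP in the gas phase goes with the longer C9-C2 distance at the transition state; in one further pair the barrier differs though that distance does not.

Now to each member on its own. How do the two new bonds stand against each other within a single structure? C3-C4 and C9-C2 are about equally far along at the transition state of the hydrogen member, and C3-C4 and C9-C2 are about equally far along at the transition state of the methyl member. With the carbonyl group on C3, C3-C4 at the transition state of the acetyl member, 2.45 Å, is longer than C9-C2, 2.21 Å. Turning to the dipole with the carbon-carbon double bond next to C3, C9-C2 at the transition state of the vinyl member, 2.31 Å, is shorter than C3-C4, 2.43 Å.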